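Four paths start from one pair of molecules: the diene `C=C/C=C/Cl` and the alkene `C=C(CO)C(=O)OC`. With labels on the reacting atoms they are `Cl/[CH:2]=[CH:1]/[CH:7]=[CH2:8]` and `COC(=O)[C:9](CO)=[CH2:5]`. The chlorine sits on C2 at one end of the diene, and C8 is the methylene at the other end. On the alkene, C9 carries the ester group and the hydroxymethyl group, and C5 is a methylene end.

One choice is which end meets which. On the ortho paths C8-C5 and C2-C9 form, and the two substituted carbons end up as neighbours in the new ring, as in `COC(=O)[C@:9]1(CO)[CH2:5][CH2:8][CH:7]=[CH:1][C@@H:2]1Cl`. On the meta paths C8-C9 and C2-C5 form, and C5 stands between the two substituted carbons, as in `COC(=O)[C@:9]1(CO)[CH2:8][CH:7]=[CH:1][C@@H:2](Cl)[CH2:5]1`. The other choice is endo or exo. The ortho products `COC(=O)[C@:9]1(CO)[CH2:5][CH2:8][CH:7]=[CH:1][C@@H:2]1Cl` and `COC(=O)[C@@:9]1(CO)[CH2:5][CH2:8][CH:7]=[CH:1][C@@H:2]1Cl` differ in the drawn arrangement at C9, and the meta products `COC(=O)[C@:9]1(CO)[CH2:8][CH:7]=[CH:1][C@@H:2](Cl)[CH2:5]1` and `COC(=O)[C@:9]1(CO)[CH2:8][CH:7]=[CH:1][C@H:2](Cl)[CH2:5]1` differ at C2.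

The rest of the bond changes are shared. C7-C1 rises to a double bond, C8-C7 drops to a single bond, C1-C2 drops to a single bond and C5-C9 drops to a single bond. At each transition state the reacting atoms form a ring of six atoms, with the diene s-cis.

One convention for what comes next: bond orders are Wiberg bond orders in the IAO basis, at B3LYP-D3(BJ)/def2-SVP. How far have the new bonds come at each transition state? How high is each barrier from the shared start? Does the pairing of the ends or the endo-exo choice separate the paths?

Begin with the endo ortho path, `Cl/[CH:2]=[CH:1]/[CH:7]=[CH2:8].COC(=O)[C:9](CO)=[CH2:5]>>COC(=O)[C@@:9]1(CO)[C@@H:2](Cl)[CH:1]=[CH:7][CH2:8][CH2:5]1`. The optimised structure has 1.97 Å for C8-C5 and 2.69 Å for C2-C9 at the transition state of the endo ortho path. On average the two forming bonds stand at 35% of their change in bond order. Energies enter here: barriers are counted from the separated molecules; unless something else is named they are given in electronic energy, in the gas phase, at ωB97M-V/def2-TZVP//B3LYP-D3(BJ)/def2-SVP. This path has a barrier on the endo ortho path of 17.4 kcal/mol in electronic energy above the separated molecules at ωB97M-V/def2-TZVP//B3LYP-D3(BJ)/def2-SVP in the gas phase. Closing the ring comes with a reaction energy on the endo ortho path of -46.0 kcal/mol in electronic energy between the separate, relaxed molecules of the two sides at ωB97M-V/def2-TZVP//B3LYP-D3(BJ)/def2-SVP in the gas phase.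

The exo ortho path makes the same two bonds. Its optimised structure has 2.08 Å for C8-C5 and 2.50 Å for C2-C9 at the transition state of the exo ortho path, and on average the two forming bonds stand at 34% of their change in bond order. The calculation finds a barrier on the exo ortho path of 16.8 kcal/mol in electronic energy above the separated molecules at ωB97M-V/def2-TZVP//B3LYP-D3(BJ)/def2-SVP in the gas phase. The ring closes with a reaction energy on the exo ortho path of -47.6 kcal/mol in electronic energy between the separate, relaxed molecules of the two sides at ωB97M-V/def2-TZVP//B3LYP-D3(BJ)/def2-SVP in the gas phase.

Now the other pairing, `Cl/[CH:2]=[CH:1]/[CH:7]=[CH2:8].COC(=O)[C:9](CO)=[CH2:5]>>COC(=O)[C@:9]1(CO)[CH2:8][CH:7]=[CH:1][C@@H:2](Cl)[CH2:5]1`, where C8-C9 and C2-C5 are the new bonds. The exo meta saddle point has 2.42 Å for C8-C9 and 2.14 Å for C2-C5 at the transition state of the exo meta path, and on average the two forming bonds stand at 33% of their change in bond order. This path comes to a barrier on the exo meta path of 18.1 kcal/mol in electronic energy above the separated molecules at ωB97M-V/def2-TZVP//B3LYP-D3(BJ)/def2-SVP in the gas phase. Its product side comes with a reaction energy on the exo meta path of -46.7 kcal/mol in electronic energy between the separate, relaxed molecules of the two sides at ωB97M-V/def2-TZVP//B3LYP-D3(BJ)/def2-SVP in the gas phase.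

The endo meta saddle point has 2.43 Å for C8-C9 and 2.11 Å for C2-C5 at the transition state of the endo meta path, and on average the two forming bonds stand at 34% of their change in bond order. In the calculation this path has a barrier on the endo meta path of 18.6 kcal/mol in electronic energy above the separated molecules at ωB97M-V/def2-TZVP//B3LYP-D3(BJ)/def2-SVP in the gas phase. Its ring closure comes with a reaction energy on the endo meta path of -47.7 kcal/mol in electronic energy between the separate, relaxed molecules of the two sides at ωB97M-V/def2-TZVP//B3LYP-D3(BJ)/def2-SVP in the gas phase.

Set the two ortho paths beside each other: the barrier in electronic energy above the separated molecules at ωB97M-V/def2-TZVP//B3LYP-D3(BJ)/def2-SVP in the gas phase of the exo ortho path and that of the endo ortho path lie 0.6 kcal/mol apart, which counts as about the same. The exo ortho path and the endo ortho path lie too close to name a winner. What about the two exo paths? Going from the exo meta path to the exo ortho path lowers the barrier in electronic energy above the separated molecules at ωB97M-V/def2-TZVP//B3LYP-D3(BJ)/def2-SVP in the gas phase by 1.3 kcal/mol, from 18.1 kcal/mol to 16.8 kcal/mol. Between the two endo paths, the barrier in electronic energy above the separated molecules at ωB97M-V/def2-TZVP//B3LYP-D3(BJ)/def2-SVP in the gas phase on the endo ortho path, 17.4 kcal/mol, is lower than that on the endo meta path, 18.6 kcal/mol. Pairing the exo meta path with the endo ortho path, the barrier in electronic energy above the separated molecules at ωB97M-V/def2-TZVP//B3LYP-D3(BJ)/def2-SVP in the gas phase on the exo meta path, 18.1 kcal/mol, and that on the endo ortho path, 17.4 kcal/mol, are about the same. The whole series spans a range of 1.8 kcal/mol between the lowest and the highest value of the barrier in electronic energy above the separated molecules at ωB97M-V/def2-TZVP//B3LYP-D3(BJ)/def2-SVP in the gas phase in the series.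

Which new bond has come further in the ortho structures? At the transition state of the endo ortho path, C2-C9 is less advanced than C8-C5, and C8-C5 is further along than C2-C9 at the transition state of the exo ortho path. In the meta structures the two lengths stand side by side: C8-C9 at the transition state of the exo meta path, 2.42 Å, is longer than C2-C5, 2.14 Å, and C2-C5 at the transition state of the endo meta path, 2.11 Å, is shorter than C8-C9, 2.43 Å. How evenly do the two bonds form on each path? In rising order of the synchronicity at the transition state: the endo ortho path, 0.56; the exo ortho path, 0.69; the endo meta path, 0.78, and the exo meta path, 0.79, about the same. And where on the way to the products do these structures stand? The transition state is early in all four paths.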